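Look first at what the forecaster had in front of it: the two structures, the bonds that change, the level, the medium and what was asked. It had no number from the calculation, no energy, no length and no charge. Take the reaction as drawn: `C1CC1[N+:3](=[CH2:7])[O-:9].c1coc(C[C:8]#[CH:1])n1>>c1coc(C[C:8]2=[CH:1][O:9][N:3](C3CC3)[CH2:7]2)n1`. The step drawn here, read from left to right, is a 1,3-dipolar cycloaddition of a nitrone to an alkyne. Partner A is `[CH2:7]=[N+:3]([O-:9])C1CC1`, which bears N3, C7 and O9, and partner B is `[CH:1]#[C:8]Cc1ncco1`, which bears C1 and C8.

What can you read off the drawing? In partner A, C7 carries two hydrogens and is double-bonded to N3, and N3 also bears O9 and a cyclopropyl group. In partner B, C1 is the terminal alkyne carbon, and C8 carries a methylene linked to an oxazole ring. Two bonds must form, C7-C8 and O9-C1. The product holds a five-membered ring made of C1, O9, N3, C7 and C8.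

So what did the forecaster make of this? The forecaster reasoned that a simple nitrone and an unactivated alkyne would face an electronic barrier, and that bringing two molecules together would add an entropic cost on top. The forecaster judged the internal carbon C8 to be the harder end to reach, and it expected a somewhat higher barrier from that. And the look of the transition state? The forecaster expected it to be early, with both forming bonds still long. Because C7 would attack C8, the two forming bonds should be of comparable length, with C7-C8 slightly the longer.

Now to the calculation. How high is the climb? Unless something else is named, barriers are counted from the separated molecules and given in free energy (harmonic, 1 atm), in the gas phase, at ωB97M-V/def2-TZVP//B3LYP-D3(BJ)/def2-SVP. For this step the calculation gives a barrier of 26.9 kcal/mol in free energy (harmonic, 1 atm) above the separated molecules at ωB97M-V/def2-TZVP//B3LYP-D3(BJ)/def2-SVP in the gas phase. The blind forecast of 30.0 kcal/mol for the barrier in free energy (harmonic, 1 atm) above the separated molecules at ωB97M-V/def2-TZVP//B3LYP-D3(BJ)/def2-SVP in the gas phase turned out 3.1 kcal/mol too high. Where does the step land? The two sides of the reaction are separated by a -34.8 kcal/mol reaction energy in free energy (harmonic, 1 atm) between the separate, relaxed molecules of the two sides at ωB97M-V/def2-TZVP//B3LYP-D3(BJ)/def2-SVP in the gas phase.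

Turn to the frontier orbitals. Partner A offers the HOMO of partner A at -6.1 eV at B3LYP-D3(BJ)/def2-SVP and the LUMO of partner A at -0.7 eV at B3LYP-D3(BJ)/def2-SVP. Partner B offers the HOMO of partner B at -6.9 eV at B3LYP-D3(BJ)/def2-SVP and the LUMO of partner B at -0.3 eV at B3LYP-D3(BJ)/def2-SVP. Pair them across the two molecules, and you see that the gap from the HOMO of partner B to the LUMO of partner A at B3LYP-D3(BJ)/def2-SVP, 6.2 eV, is larger than the gap from the HOMO of partner A to the LUMO of partner B at B3LYP-D3(BJ)/def2-SVP, 5.8 eV.

Now go to the saddle point itself, where you find C7-C8 at 2.13 Å at the transition state. The forecast of 2.25 Å for C7-C8 turned out 0.12 Å too long, which counts as a hit. What about the other new bond? The same structure has O9-C1 at 2.12 Å. The forecast of 2.18 Å for O9-C1 turned out 0.06 Å too long, which counts as a hit. For scale, the product carries C7-C8 at 1.51 Å at the product end of the path and O9-C1 at 1.36 Å.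

The saddle point has a single imaginary frequency of 434i cm-1, and of the stretching of the two forming bonds in the imaginary mode, C7-C8 makes up 67%. Along the path the bonds change in one stage.

How far have the bonds come by then? The charges are IAO charges and the bond orders are of Wiberg's kind, in the IAO basis, at B3LYP-D3(BJ)/def2-SVP. The forming pair shows C7-C8 with a bond order of 0.37 at the transition state and O9-C1 with a bond order of 0.33. The bonds of the old framework show C7-N3 with a bond order of 1.37, C8-C1 with a bond order of 2.47 and N3-O9 with a bond order of 1.23. Where has the charge gone? Partner A has given up 0.04 e of charge at the transition state, and partner B has taken up 0.04 e of charge at the transition state. Now set the forming bonds against their whole change: C7-C8 stands at 37% of its change in bond order at the transition state, and O9-C1 stands at 30% of its change in bond order. On average the two forming bonds stand at 34% of their change in bond order. The blind forecast that the transition state would be early holds: the transition state is early.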